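In `COC(=O)[N-:5]/[N+:3](C)=[N:9]/C.CC(=O)O[CH:6]=[CH2:8]>>COC(=O)[N:5]1[N:3](C)[N:9](C)[C@H:6](OC(C)=O)[CH2:8]1` two bonds have to be made, N9-C6 and N5-C8, and N9-N3 and C6-C8, both drawn double, have to drop to single bonds. As drawn, from left to right, this step is a 1,3-dipolar cycloaddition of an azimine to an alkene. The azimine `C/[N:9]=[N+:3](\C)[N-:5]C(=O)OC` is an open chain of three nitrogen atoms, N5, N3 and N9. The middle atom, N3, carries a methyl group and the formal positive charge, and it is joined to N9 by the double bond. N5, at one end of the chain, carries the formal negative charge and a methoxycarbonyl group, attached through the carbonyl carbon. N9, at the other end, carries a methyl group and no formal charge. The alkene `[CH2:8]=[CH:6]OC(C)=O` is vinyl acetate. Its carbon C6 bears one hydrogen and the acetoxy group, attached through oxygen, and its carbon C8 is a terminal methylene carbon with two hydrogens. Neither reactant holds a ring. The ends of the nitrogen chain pair with the alkene carbons in one particular way: N9, the methylated end, bonds to C6, the acetoxy carbon, and N5, the end with the methoxycarbonyl group, bonds to C8, the methylene carbon. The transition state of this step has the endo shape. The product `COC(=O)[N:5]1[CH2:8][C@@H:6](OC(C)=O)[N:9](C)[N:3]1C` holds a new five-membered ring of three nitrogen atoms and two carbon atoms, with no formal charge left on any atom. C6 is now a stereocentre, drawn as a single configuration, and bears the acetoxy group, one hydrogen and N9. Geometries from B3LYP-D3(BJ)/def2-SVP; on them electronic energies in the gas phase, barriers from the separated molecules. -9.8 kcal/mol: by so much this step's barrier moves from B3LYP/def2-SVP, 15.7 kcal/mol, to B3LYP-D3(BJ)/def2-SVP, 5.9 kcal/mol. Among the 154 steps of its class computed alike the median move is -10.3 kcal/mol; between -11.6 kcal/mol and -8.5 kcal/mol lie eight of ten: this step lies inside that span. What to allow for on a next step of this class computed alike: 1.8 kcal/mol around the barrier at B3LYP/def2-SVP with the class's median added, as in eight of ten or more of these steps. Held against this step: the sum, 5.4 kcal/mol, lies 0.5 kcal/mol from the barrier at B3LYP-D3(BJ)/def2-SVP, 5.9 kcal/mol: inside the allowance. This step's barrier is better taken from ωB97M-V/def2-TZVP, which on the same geometries gives 15.5 kcal/mol.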